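One bond has to be made and one has to be broken in `CC/[CH:7]=[CH:3]/[CH2:2][SiH:9](C)C>>CC[C@H:7]([CH:3]=[CH2:2])[SiH:9](C)C`: Si9-C7 forms and Si9-C2 breaks. Read the two sides atom by atom. On the left, silicon carries a hydrogen and two methyl groups and stands on the methylene carbon C2; C2 is joined to C3, and C3 is doubly bonded to C7, which bears an ethyl group. On the right, the same silicon, with the same three substituents, stands on C7. C7 now carries the ethyl group, a hydrogen and a vinyl group made of C3 and C2. The drawing therefore relocates the double bond as well: C2-C3 rises to a double bond and C3-C7 drops to a single bond. The step drawn here, read from left to right, is a 1,3-silyl shift of an allylsilane.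

The saddle point between these two structures and the minima on both sides were optimised at B3LYP-D3(BJ)/def2-SVP in the gas phase. Every other level in this discussion is a single point on those same geometries. Several questions are open. How high is the barrier for this step? What becomes of that number when the dispersion term is taken out of the energy? What becomes of it when the basis set is exchanged, and what when the functional is exchanged as well? The answers concern this one saddle point and nothing beyond it. Energies are given in electronic energy at B3LYP-D3(BJ)/def2-SVP in the gas phase, unless something else is named, and a barrier is counted from the reactant at its lowest located minimum.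

The shifts come first, each counted from the level of the geometry. The first case keeps the basis set and concerns the dispersion term alone. At B3LYP-D3(BJ)/def2-SVP, in electronic energy, the D3(BJ) dispersion term lowers the barrier, counted from the reactant at its lowest located minimum, by 1.8 kcal/mol. In the second case, the functional and its dispersion term stay and the basis set is exchanged. In electronic energy in the gas phase, the change from B3LYP-D3(BJ)/def2-SVP to B3LYP-D3(BJ)/def2-TZVP//B3LYP-D3(BJ)/def2-SVP lowers the barrier, counted from the reactant at its lowest located minimum, by 1.2 kcal/mol. The third case exchanges functional and basis set at once, on the same geometries. In electronic energy in the gas phase, the change from B3LYP-D3(BJ)/def2-SVP to ωB97M-V/def2-TZVP//B3LYP-D3(BJ)/def2-SVP lowers the barrier, counted from the reactant at its lowest located minimum, by 2.1 kcal/mol.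

The barriers themselves can now be stated in the same order of levels, with the level of the geometry at the head. The barrier in electronic energy above the reactant at its lowest located minimum in the gas phase, always with the saddle point and the minima on both sides as optimised at B3LYP-D3(BJ)/def2-SVP, comes to 51.2 kcal/mol at B3LYP-D3(BJ)/def2-SVP, 53.0 kcal/mol at B3LYP/def2-SVP, 50.0 kcal/mol at B3LYP-D3(BJ)/def2-TZVP and 49.1 kcal/mol at ωB97M-V/def2-TZVP.

There remain the two ends of the step. How far apart in energy do the molecules on the two sides of the drawing lie? The level of the geometry has a reaction energy of 2.9 kcal/mol in electronic energy between the separate, relaxed molecules of the two sides at B3LYP-D3(BJ)/def2-SVP in the gas phase. The first single point carries a reaction energy of 5.0 kcal/mol in electronic energy between the separate, relaxed molecules of the two sides at B3LYP/def2-SVP//B3LYP-D3(BJ)/def2-SVP in the gas phase. For the exchanged basis set, the calculation has a reaction energy of 3.0 kcal/mol in electronic energy between the separate, relaxed molecules of the two sides at B3LYP-D3(BJ)/def2-TZVP//B3LYP-D3(BJ)/def2-SVP in the gas phase. The last level in the sequence shows a reaction energy of 2.6 kcal/mol in electronic energy between the separate, relaxed molecules of the two sides at ωB97M-V/def2-TZVP//B3LYP-D3(BJ)/def2-SVP in the gas phase.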